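Start with the bonds to make and break: in `CC(N(N)N)[CH2:4][OH:7]>>CC(N(N)N)[CH:4]=[O:7].[H][H]`, H7-H4 forms, C4-H4 breaks and O7-H7 breaks. A class here gathers steps in which the same bonds change; in this step a hydrogen-hydrogen bond forms, a carbon-hydrogen bond breaks, a hydrogen-oxygen bond breaks and a carbon-oxygen single bond becomes a double bond; its fellow members are steps that start from one molecule, from two public data sets, recomputed here. The class takes in which changing bonds share an atom and leaves out all else in a structure; in size the members go up to 9 non-hydrogen atoms. What are you looking at? The reactant `CC([CH2:4][OH:7])N(N)N` is a primary alcohol. Its reacting carbon C4 carries the hydroxyl oxygen O7, the hydrogen H4, a second hydrogen that bears no label, and one carbon neighbour. And H7? That is the hydroxyl hydrogen, bonded to O7 alone. The carbon neighbour of C4 carries a methyl group and a nitrogen, and this nitrogen in turn carries two amino groups. Notice where the two departing hydrogens sit: H4 on carbon and H7 on oxygen, on two atoms bonded to each other. At the saddle point the reacting atoms form a ring of four atoms: C4, O7, H7 and H4. What comes out? You get two molecules. One is dihydrogen, `[H][H]`. The other is the aldehyde `CC([CH:4]=[O:7])N(N)N`: C4-O7 rises to a double bond, C4 now bears the unnamed hydrogen as its only hydrogen, and O7 bears none. Geometries from B3LYP-D3(BJ)/def2-SVP; on them electronic energies in the gas phase, barriers from the minimum at the reactant end of the path. The barrier of this step: 98.0 kcal/mol at B3LYP/def2-SVP; 97.6 kcal/mol at B3LYP-D3(BJ)/def2-SVP; the move, -0.4 kcal/mol. In its class, 106 steps computed alike, the same change comes to -0.5 kcal/mol in the median and to between -1.0 kcal/mol and -0.3 kcal/mol in eight of ten: this step lies inside that span. In the median the class hardly moves, by -0.5 kcal/mol: what matters is the allowance; the barrier at B3LYP-D3(BJ)/def2-SVP of a next step computed alike is estimated by its barrier at B3LYP/def2-SVP with the class's median added, give or take 0.5 kcal/mol: it held in eight of ten or more of these steps. Taken as it is, this step's barrier at B3LYP/def2-SVP misses the one at B3LYP-D3(BJ)/def2-SVP by 0.4 kcal/mol; the class's median added gives a sum of 97.5 kcal/mol, 0.1 kcal/mol away: within the allowance. This step belongs to the 106 steps counted.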